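The acetoxymethyl member: `CC(=O)OCC(C)(C)[c:7]1[n:6][s:3][c:5](=O)[o:8]1>>CC(=O)OCC(C)(C)[C:7]#[N+:6][S-:3].O=[C:5]=[O:8]`

The propanoyl member: `CCC(=O)C(C)(C)[c:7]1[n:6][s:3][c:5](=O)[o:8]1>>CCC(=O)C(C)(C)[C:7]#[N+:6][S-:3].O=[C:5]=[O:8]`

The pair shown is made of two reactions of a single class: from left to right as drawn, a loss of carbon dioxide from a 1,3,4-oxathiazol-2-one to a nitrile sulfide each time.

What stays the same in both reactions is the five-membered ring on the left-hand side, with its carbonyl oxygen, and the carbon with two methyl groups that hangs on that ring. The ring atoms run C7, N6, S3, C5, O8 and back to C7. On the right-hand side of each reaction stand two molecules: carbon dioxide, made of C5, O8 and the carbonyl oxygen, and an open chain that ends in C7, N6 and S3, with a plus charge on N6 and a minus charge on S3. Two ring bonds are gone: C7-O8 breaks and S3-C5 breaks. C7-N6 rises to a triple bond, and C5-O8 rises to a double bond in carbon dioxide. The one group that changes sits on the dimethyl carbon. In the acetoxymethyl member that carbon carries a methylene group linked through oxygen to an acetyl group, and in the propanoyl member it carries a ketone carbonyl with an ethyl group on it. The dimethyl carbon is bonded to C7, so the changed group stands two bonds from C7, on the left-hand side and on the right-hand side alike.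

Reactants and products keep the structures optimised at B3LYP-D3(BJ)/def2-SVP, at whichever level their energy is computed; which member has the lower, that is the more negative, reaction energy is said only for differences above 1.0 kcal/mol; neither the kind of energy nor the medium changes: each number is an electronic reaction energy in the gas phase; for both members the reaction energy is taken between the separate, relaxed molecules of the two sides, right-hand side less left-hand side.

For the reaction energy at B3LYP-D3(BJ)/def2-SVP the calculation returns 17.5 kcal/mol for the acetoxymethyl member and 16.4 kcal/mol for the propanoyl member; the difference comes to 1.1 kcal/mol, and the lower value belongs to the propanoyl member.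

At ωB97M-V/def2-TZVP the reaction energy of the acetoxymethyl member is 23.8 kcal/mol and that of the propanoyl member 22.1 kcal/mol: the propanoyl member is lower in reaction energy by 1.7 kcal/mol.

The difference, the propanoyl member's reaction energy less the acetoxymethyl member's, is what a formal exchange would cost or give: the propanoyl member's reaction forwards together with the acetoxymethyl member's backwards.

From B3LYP-D3(BJ)/def2-SVP to ωB97M-V/def2-TZVP, +6.3 kcal/mol is the shift of the acetoxymethyl member's reaction energy and +5.7 kcal/mol that of the propanoyl member's; the difference reads -1.1 kcal/mol at B3LYP-D3(BJ)/def2-SVP and -1.7 kcal/mol at ωB97M-V/def2-TZVP and so changes by 0.6 kcal/mol.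

For this class the count runs over 189 pairs, which draw on 157 reactions: by size, reaction energies shift by 7.4 kcal/mol in the median and differences change by 0.3 kcal/mol; eight in ten differences change by no more than 0.7 kcal/mol; 50 pairs can be ranked at B3LYP-D3(BJ)/def2-SVP, and at ωB97M-V/def2-TZVP the ranking is unchanged in 40, reversed in none and lost, as too close, in 10; this pair was itself counted.

If the pair is a new one of this class, the difference at B3LYP-D3(BJ)/def2-SVP is kept as the estimate at ωB97M-V/def2-TZVP, with 0.7 kcal/mol either way covering eight cases out of ten; the ranking is kept in 40 of 50 ranked pairs; one reaction energy alone shifts by 7.4 kcal/mol in the median, at least double the 0.3 kcal/mol of a difference; the 0.7 kcal/mol reflects how the differences scatter, not how accurate either level is.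

In this pair the difference changes by 0.6 kcal/mol, within the rule's 0.7 kcal/mol; the propanoyl member stays the lower member, at B3LYP-D3(BJ)/def2-SVP and at ωB97M-V/def2-TZVP.

How often such an estimate holds was counted on some computed cases of the class; for further cases it may hold less often.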